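Let us start with what is drawn on the board: `C/[CH:4]=[C:3](\C)N[CH:1]=[O:8]`. C3 and C4 are joined by a double bond, and each of them carries a methyl group. C3 also carries the nitrogen, and that nitrogen is bonded to the formyl carbon C1, which is double-bonded to O8. The two double bonds therefore hang on the same nitrogen.

The product is `C[CH:4]1[O:8][CH:1]2N[C:3]21C`. C3-C1 forms, and with the nitrogen that makes a three-membered ring in the drawn product. C4-O8 forms, and a four-membered ring with one oxygen shares an edge with the small one. C3-C4 drops to a single bond, and C1-O8 drops to a single bond.

What would one expect from the structures alone? The forecaster reasoned that two small fused rings would be costly and that the conjugation of the nitrogen with both double bonds would be given up, so the barrier should be very high. The forecaster thought that the nitrogen lone pair would push density onto C4 and onto O8 alike, so that no charge-controlled sequence should be available. The forecaster argued that C3 and C1 would be the closer pair across the nitrogen, so that C3-C1 should change before C4-O8. It reasoned that the oxygen would swing in afterwards, which should give a single transition state on a path in two stages. The forecaster judged that the step would be strongly endothermic, so the transition state should be late.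

Now we walk the path. Two conventions for the board: energies are given in electronic energy at B3LYP-D3(BJ)/def2-SVP in the gas phase, unless something else is named, and a barrier is counted from the minimum at the reactant end of the path. And bond orders are Wiberg bond orders in the IAO basis.

We look at the top of the hill, where the four reacting atoms form a ring of four atoms, and ask where the two new contacts stand. In the calculation, at 47% of the stretch of the path in which the bonds change the electronic energy at B3LYP-D3(BJ)/def2-SVP in the gas phase is 91.9 kcal/mol above the minimum at the reactant end of the path, with C3-C1 at 1.66 Å (bond order 0.60), C4-O8 at 2.07 Å (0.38). The climb to that point is a barrier in electronic energy above the minimum at the reactant end of the path at B3LYP-D3(BJ)/def2-SVP in the gas phase that comes to 91.9 kcal/mol. Beside it we write the single-point value, a barrier in electronic energy above the minimum at the reactant end of the path at ωB97M-V/def2-TZVP//B3LYP-D3(BJ)/def2-SVP in the gas phase that comes to 87.2 kcal/mol. On the height, the blind forecast of 62.0 kcal/mol for the barrier in electronic energy above the minimum at the reactant end of the path at B3LYP-D3(BJ)/def2-SVP in the gas phase was 29.9 kcal/mol too low.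

Where does this saddle point lie between the two ends? The blind forecast that the transition state would be late does not hold: judged by how far the bond changes have come, the transition state is central.

What about the sequence of the two new bonds? Here the forecast that C3-C1 would change before C4-O8 along the path has the numbers leaning in its favour: they put C3-C1 ahead, though not by enough on every measure for a firm call.

Regarding the profile as a whole, the forecast that the path would run in two stages does not hold: the path runs in one stage.

What remains is the product end of the stretch, where we look once again at the two new bonds and at the energy. Computed there, at 97% of the stretch of the path in which the bonds change the electronic energy at B3LYP-D3(BJ)/def2-SVP in the gas phase is 65.6 kcal/mol above the minimum at the reactant end of the path, with C3-C1 at 1.48 Å (bond order 0.94), C4-O8 at 1.71 Å (0.83).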